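On the board stands `Clc1ccccc1[N:9]=[N+:7]=[N-:5]`: N9 carries the ortho-chlorophenyl ring, N7 sits in the middle of the azide, and N5 stands bare at the far end. Beside it we draw `N#CC[CH:3]=[CH2:6]`: C3 bears the cyanomethyl arm and C6 is a bare methylene end. Each end of the azide can meet each end of the alkene, and that gives us a fork.

One way joins N9 to C3 and N5 to C6: `Clc1ccccc1[N:9]=[N+:7]=[N-:5].N#CC[CH:3]=[CH2:6]>>N#CC[C@@H:3]1[N:9](c2ccccc2Cl)[N:7]=[N:5][CH2:6]1`. We call this the substituted carbon at substituted nitrogen path. The other way joins N9 to C6 and N5 to C3: `Clc1ccccc1[N:9]=[N+:7]=[N-:5].N#CC[CH:3]=[CH2:6]>>N#CC[C@@H:3]1[N:5]=[N:7][N:9](c2ccccc2Cl)[CH2:6]1`. We call this the substituted carbon at terminal nitrogen path. Each product as drawn holds a ring of five atoms, three of them nitrogen and two of them carbon. On both paths C3-C6 and N7-N9 each drop to a single bond.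

The forecaster reasoned that one saturated carbon would insulate the cyano group from the alkene. The forecaster reasoned that the alkene would behave much like a plain alkyl-substituted one, acting as the donor with N5 as the acceptor. The forecaster thought that C3 would carry a developing positive charge better than C6. The forecaster judged that the aryl ring next to the cyanomethyl arm would cost a small penalty. The forecaster expected that the substituted carbon at substituted nitrogen path would have the lower barrier.

For the energies, unless the sentence names something else, read every energy as electronic energy at ωB97M-V/def2-TZVP on geometries from B3LYP-D3(BJ)/def2-SVP in the gas phase and every barrier as measured from the separated molecules. The blind forecast that the substituted carbon at substituted nitrogen path would have the lower barrier does not hold: the barrier in electronic energy above the separated molecules at ωB97M-V/def2-TZVP//B3LYP-D3(BJ)/def2-SVP in the gas phase on the substituted carbon at substituted nitrogen path, 17.1 kcal/mol, and that on the substituted carbon at terminal nitrogen path, 16.9 kcal/mol, are about the same.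

Now we walk each path to its saddle point and look at the two forming bonds. At each saddle point the reacting atoms form a ring of five atoms. N5-C6 at the transition state of the substituted carbon at substituted nitrogen path, 2.06 Å, is shorter than N9-C3, 2.15 Å. N9-C6 at the transition state of the substituted carbon at terminal nitrogen path, 2.11 Å, and N5-C3, 2.11 Å, are about the same.

How far have these bonds come? By bond order is meant the Wiberg bond order in the IAO basis, at B3LYP-D3(BJ)/def2-SVP. The mean share of their change in bond order that the two forming bonds have made at the transition state of the substituted carbon at substituted nitrogen path, 38%, and that at the transition state of the substituted carbon at terminal nitrogen path, 38%, are about the same.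

How evenly do the two bonds share the change? The synchronicity at the transition state of the substituted carbon at terminal nitrogen path, 0.96, is larger than that at the transition state of the substituted carbon at substituted nitrogen path, 0.89.

And where along the path do the two saddle points sit? The transition state is early in both paths.

Let us return to the two barriers and write them side by side on the board. The barrier in electronic energy above the separated molecules at ωB97M-V/def2-TZVP//B3LYP-D3(BJ)/def2-SVP in the gas phase of the substituted carbon at terminal nitrogen path and that of the substituted carbon at substituted nitrogen path lie 0.2 kcal/mol apart, which counts as about the same. The substituted carbon at terminal nitrogen path and the substituted carbon at substituted nitrogen path lie too close to name a winner.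

We turn now to the two ring products on the far side of the saddle points. The reaction energy in electronic energy between the separate, relaxed molecules of the two sides at ωB97M-V/def2-TZVP//B3LYP-D3(BJ)/def2-SVP in the gas phase on the substituted carbon at substituted nitrogen path, -33.3 kcal/mol, and that on the substituted carbon at terminal nitrogen path, -32.8 kcal/mol, are about the same.

One last comparison on the barriers: the barrier in electronic energy above the separated molecules at B3LYP-D3(BJ)/def2-SVP in the gas phase on the substituted carbon at substituted nitrogen path, 11.2 kcal/mol, and that on the substituted carbon at terminal nitrogen path, 11.2 kcal/mol, are about the same.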